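`COC(OC)[C:4](=[O:7])[SiH3:2]>>COC(OC)[C:4][O:7][SiH3:2]`

`c1coc([C:4](=[O:7])[SiH3:2])n1>>c1coc([C:4][O:7][SiH3:2])n1`

Each of the two reactions drawn here, read from left to right, is a 1,2-shift of silicon from carbon to oxygen in an acylsilane.

One thing differs between these two substrates: the group on C4. In the dimethoxymethyl member that group is a carbon bearing one hydrogen and two methoxy groups. In the oxazol-2-yl member it is an oxazole ring, attached through the ring carbon that lies between the ring oxygen and the ring nitrogen. That ring has five members. Either way, the changed group sits directly on C4, an atom that loses a bond in the reaction. The rest of the substrate is the same in both: C4 is a carbonyl carbon, double-bonded to O7 and bonded to Si2, a silicon carrying three hydrogens. In both reactions Si2-O7 forms, Si2-C4 breaks, and C4-O7 drops to a single bond. Each product is a carbene: C4 is left bonded to O7 and to the changed group, and O7 now carries the silyl group.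

The barriers are given in electronic energy, in the gas phase; for either member a barrier is the height above the reactant at its lowest located minimum; one set of geometries, from B3LYP-D3(BJ)/def2-SVP, serves both levels; a gap is called only where it is larger than 1.0 kcal/mol. The barriers at B3LYP/def2-SVP are 41.2 kcal/mol for the dimethoxymethyl member and 38.4 kcal/mol for the oxazol-2-yl member; between the two lies a gap of 2.8 kcal/mol, the oxazol-2-yl member being the lower. At B3LYP-D3(BJ)/def2-SVP, the dimethoxymethyl member has a barrier of 42.1 kcal/mol and the oxazol-2-yl member one of 39.4 kcal/mol: the oxazol-2-yl member has the lower barrier, by 2.7 kcal/mol. Set against B3LYP/def2-SVP, B3LYP-D3(BJ)/def2-SVP moves the dimethoxymethyl member's barrier by +0.9 kcal/mol and the oxazol-2-yl member's by +1.0 kcal/mol; with its sign, as the oxazol-2-yl member's barrier less the dimethoxymethyl member's, the gap reads -2.8 kcal/mol and then -2.7 kcal/mol: a move of 0.1 kcal/mol. Among 98 counted pairs that 80 reactions of the class form, a single barrier moves by a median of 1.6 kcal/mol, the gap of a pair by a median of 0.3 kcal/mol, signs left aside; eight of ten gaps stay within 0.5 kcal/mol; counted over the 61 pairs whose gap is called at B3LYP/def2-SVP: the same order at B3LYP-D3(BJ)/def2-SVP in 56, the other order in none, too close to call in 5; the count takes in this pair too. Where a further pair of the class comes in, what the gap is at B3LYP/def2-SVP serves as the estimate at B3LYP-D3(BJ)/def2-SVP, and eight of ten stay within 0.5 kcal/mol of that; a single barrier is another matter: its median move, 1.6 kcal/mol, is at least twice the gap's, 0.3 kcal/mol; how true either level is lies outside these numbers. This pair's gap moves by 0.1 kcal/mol, within the allowance of 0.5 kcal/mol; the oxazol-2-yl member has the lower barrier at B3LYP/def2-SVP and at B3LYP-D3(BJ)/def2-SVP alike: the order holds.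

How often such an estimate holds was counted on some computed cases of the class; for further cases it may hold less often.

With the geometries unchanged, a better level, ωB97M-V/def2-TZVP, gives barriers of 34.1 kcal/mol for the dimethoxymethyl member and 33.5 kcal/mol for the oxazol-2-yl member. By those values the two barriers are too close to rank.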